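Before anything else, read the substituents off the drawing: `C[CH:1]=[N+:2]=[N-:4].C[C:5]#[C:8]Cc1ccccc1>>C[C@@H:1]1[N:2]=[N:4][C:5](C)=[C:8]1Cc1ccccc1`. C1 of the diazo partner carries a methyl group and a hydrogen. On the other partner, C5 carries a methyl group and C8 a benzyl group, and these two carbons share a triple bond. Which bonds must form? C1-C8 and N4-C5, and they close a ring. As drawn, from left to right, this step is a 1,3-dipolar cycloaddition of a diazo compound to an alkyne.

What would the structures lead you to expect for the barrier? The forecaster reasoned that methyl and benzyl would both be weak alkyl donors with no activating conjugation. That should leave the alkyne unactivated and push the barrier up. The methyl on C1 should help a little by raising the dipole's donor orbital. The forecaster argued that bonding C1 to the benzyl-bearing C8 would lift the transition state somewhat. For the reaction energy, the forecaster expected a clear release, with two new single bonds replacing the triple bond and the cumulated diazo linkage. It reasoned that losing the dipole's charge separation would add to that release.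

Now to the energies: here the level is ωB97M-V/def2-TZVP//B3LYP-D3(BJ)/def2-SVP in the gas phase, energies are told in electronic energy and a barrier is measured from the separated molecules, save where something else is named. The climb comes to a barrier of 14.7 kcal/mol in electronic energy above the separated molecules at ωB97M-V/def2-TZVP//B3LYP-D3(BJ)/def2-SVP in the gas phase. The blind forecast of 16.0 kcal/mol for the barrier in electronic energy above the separated molecules at ωB97M-V/def2-TZVP//B3LYP-D3(BJ)/def2-SVP in the gas phase turned out 1.3 kcal/mol too high, which counts as a hit.

Is that the only barrier you can quote? Next comes a barrier of 16.1 kcal/mol in electronic energy with zero-point energy above the separated molecules at ωB97M-V/def2-TZVP//B3LYP-D3(BJ)/def2-SVP in the gas phase. For enthalpy, you get a barrier of 15.3 kcal/mol in enthalpy above the separated molecules at ωB97M-V/def2-TZVP//B3LYP-D3(BJ)/def2-SVP in the gas phase. Free energy brings a barrier of 31.5 kcal/mol in free energy (harmonic, 1 atm) above the separated molecules at ωB97M-V/def2-TZVP//B3LYP-D3(BJ)/def2-SVP in the gas phase. Grimme's treatment of low modes gives each vibration an entropy between that of a harmonic oscillator and that of a free rotor, closer to the rotor the softer the vibration, while zero-point energy and enthalpy stay harmonic. With that treatment you have a barrier of 30.6 kcal/mol in free energy (low modes after Grimme, 1 atm) above the separated molecules at ωB97M-V/def2-TZVP//B3LYP-D3(BJ)/def2-SVP in the gas phase. The other standard state gives a barrier of 29.6 kcal/mol in free energy (harmonic, 1 M) above the separated molecules at ωB97M-V/def2-TZVP//B3LYP-D3(BJ)/def2-SVP in the gas phase. Combine it with Grimme's treatment and you reach a barrier of 28.7 kcal/mol in free energy (low modes after Grimme, 1 M) above the separated molecules at ωB97M-V/def2-TZVP//B3LYP-D3(BJ)/def2-SVP in the gas phase.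

What about other levels on the same geometries? On the geometries optimised at B3LYP-D3(BJ)/def2-SVP, the saddle point's and those of the minima on both sides, the barrier in electronic energy above the separated molecules in the gas phase comes to 11.2 kcal/mol at B3LYP-D3(BJ)/def2-SVP, 14.0 kcal/mol at M06-2X/6-311+G(d,p), 12.9 kcal/mol at M06-2X/6-31G(d), 10.7 kcal/mol at PBE0-D3(BJ)/def2-SVP and 14.7 kcal/mol at ωB97M-V/def2-TZVP. Now take each one against the level that made the geometries. Set against B3LYP-D3(BJ)/def2-SVP, M06-2X/6-311+G(d,p)//B3LYP-D3(BJ)/def2-SVP raises the barrier, counted from the separated molecules, by 2.8 kcal/mol; both barriers are in electronic energy in the gas phase. Next, set against B3LYP-D3(BJ)/def2-SVP, M06-2X/6-31G(d)//B3LYP-D3(BJ)/def2-SVP raises the barrier, counted from the separated molecules, by 1.7 kcal/mol; both barriers are in electronic energy in the gas phase. Then, set against B3LYP-D3(BJ)/def2-SVP, PBE0-D3(BJ)/def2-SVP//B3LYP-D3(BJ)/def2-SVP moves the barrier, counted from the separated molecules, by 0.5 kcal/mol: the two values count as about the same; both barriers are in electronic energy in the gas phase.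

Solvent comes last, in four continuum settings. First, the barrier, counted from the separated molecules, rises by 2.4 kcal/mol on the way from the gas phase into a conductor-like polarizable continuum model of acetonitrile, at B3LYP-D3(BJ)/def2-SVP, in electronic energy. Second, the barrier, counted from the separated molecules, rises by 2.5 kcal/mol on the way from the gas phase into the SMD (solvation model based on density) continuum model of acetonitrile, at B3LYP-D3(BJ)/def2-SVP, in electronic energy. Third, the barrier, counted from the separated molecules, rises by 1.4 kcal/mol on the way from the gas phase into a conductor-like polarizable continuum model of toluene, at B3LYP-D3(BJ)/def2-SVP, in electronic energy. Fourth, the barrier, counted from the separated molecules, rises by 1.8 kcal/mol on the way from the gas phase into the SMD (solvation model based on density) continuum model of toluene, at B3LYP-D3(BJ)/def2-SVP, in electronic energy.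

Where does the step lead? The path ends with a -53.8 kcal/mol reaction energy in electronic energy between the minima at the two ends of the path at ωB97M-V/def2-TZVP//B3LYP-D3(BJ)/def2-SVP in the gas phase. Its ends also show a -49.0 kcal/mol reaction energy in electronic energy between the minima at the two ends of the path at B3LYP-D3(BJ)/def2-SVP in the gas phase. The calculation reports a -60.3 kcal/mol reaction energy in electronic energy between the separate, relaxed molecules of the two sides at ωB97M-V/def2-TZVP//B3LYP-D3(BJ)/def2-SVP in the gas phase. The blind forecast of -35.0 kcal/mol for the reaction energy in electronic energy between the separate, relaxed molecules of the two sides at ωB97M-V/def2-TZVP//B3LYP-D3(BJ)/def2-SVP in the gas phase turned out 25.3 kcal/mol too high.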